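Start with what you can read off the drawing. The furan `CC(=O)N[c:4]1[cH:7][cH:1][cH:3]o1` carries an acetamido group on C4, right beside the ring oxygen, and C3 on the other side of that oxygen bears a hydrogen. Its partner is an aldehyde, here `[O:2]=[CH:5]CF`, with C5 as the carbonyl carbon and O2 as the carbonyl oxygen. The carbon next to C5 is a methylene in all four members, and that methylene carries the group that varies.

What happens to these atoms? Here is the reaction as drawn for the fluoro member: `CC(=O)N[c:4]1o[cH:3][cH:1][cH:7]1.FC[CH:5]=[O:2]>>CC(=O)N[C@@:4]12O[C@@H:3]([CH:1]=[CH:7]1)[C@@H:5](CF)[O:2]2`. Two bonds form, C3-C5 and C4-O2, and the reacting atoms make a ring of six atoms at the transition state. As drawn, C5-O2 drops to a single bond, C3-C1 and C7-C4 drop to single bonds, and C1-C7 rises to a double bond. The furan oxygen stays in place as a bridge in the product.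

Now compare the partners. You can sort them into two pairs by the atom attached to the methylene. In `O=CCF` it is a fluorine, and in the methoxycarbonyloxy member `COC(=O)OCC=O` it is an oxygen. In the 2-furyl member `O=CCc1ccco1` it is a ring carbon, and in the difluoromethyl member `O=CCC(F)F` it is a carbon bearing two fluorines.

What would you guess for the barriers? The forecaster reasoned that a more electrophilic aldehyde would give a lower barrier. The forecaster expected that the fluoro member would come lowest, with its fluorine on the shortest path to C5. It thought that the methoxycarbonyloxy member should come second, with its oxygen pulling on C5 almost as well. The forecaster judged that the fluorines of the difluoromethyl member should act more weakly from further out, which would put that member third. The forecaster expected that the 2-furyl member would have the highest barrier because its ring should withdraw only weakly.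

Before we set numbers against that, fix the convention: unless something else is named, barriers are counted from the separated molecules and given in electronic energy, in the gas phase, at ωB97M-V/def2-TZVP//B3LYP-D3(BJ)/def2-SVP.

The blind forecast that the barriers would rise in the order the fluoro member, the methoxycarbonyloxy member, the difluoromethyl member and the 2-furyl member holds as far as the calculation tells them apart: in rising order of the barrier in electronic energy above the separated molecules at ωB97M-V/def2-TZVP//B3LYP-D3(BJ)/def2-SVP in the gas phase: the fluoro member, 14.1 kcal/mol, and the methoxycarbonyloxy member, 14.6 kcal/mol, about the same; the 2-furyl member, 16.7 kcal/mol, and the difluoromethyl member, 17.1 kcal/mol, about the same. The four members span a range of 3.0 kcal/mol between the lowest and the highest value of the barrier in electronic energy above the separated molecules at ωB97M-V/def2-TZVP//B3LYP-D3(BJ)/def2-SVP in the gas phase in the series.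

Does anything else change along the series? Take the reaction energy.

In rising order of the reaction energy in electronic energy between the separate, relaxed molecules of the two sides at ωB97M-V/def2-TZVP//B3LYP-D3(BJ)/def2-SVP in the gas phase: the 2-furyl member, -4.3 kcal/mol, and the methoxycarbonyloxy member, -4.3 kcal/mol, and the fluoro member, -4.2 kcal/mol, and the difluoromethyl member, -3.7 kcal/mol, about the same.

Now go to the saddle point itself. The bond orders are of Wiberg's kind, in the IAO basis, at B3LYP-D3(BJ)/def2-SVP. The transition state is central in all four members.

Which forming bond has come further? At the transition state of the fluoro member, C4-O2 is less advanced than C3-C5. C3-C5 has covered 70% of the way to its product bond order at the transition state of the fluoro member, and C4-O2 has covered 32% of the way to its product bond order. Turn to the 2-furyl member: C3-C5 has covered 74% of the way to its product bond order at the transition state of the 2-furyl member, and C4-O2 has covered 32% of the way to its product bond order. The methoxycarbonyloxy member comes next: C3-C5 has covered 69% of the way to its product bond order at the transition state of the methoxycarbonyloxy member, and C4-O2 has covered 31% of the way to its product bond order. And the difluoromethyl member? C3-C5 has covered 72% of the way to its product bond order at the transition state of the difluoromethyl member, and C4-O2 has covered 32% of the way to its product bond order.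

What about the geometry of the bond that involves the carbonyl oxygen? The optimised structures have a C4-O2 distance of 2.10 Å at the transition state of the fluoro member and a C4-O2 distance of 2.12 Å at the transition state of the 2-furyl member. Beside them stand a C4-O2 distance of 2.13 Å at the transition state of the methoxycarbonyloxy member and a C4-O2 distance of 2.11 Å at the transition state of the difluoromethyl member.

One measure remains: how evenly do the bonds change? The calculation gives a synchronicity of 0.63 at the transition state of the fluoro member and a synchronicity of 0.60 at the transition state of the 2-furyl member. The remaining pair has a synchronicity of 0.62 at the transition state of the methoxycarbonyloxy member and a synchronicity of 0.61 at the transition state of the difluoromethyl member.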